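Start with the frontier orbitals of the two molecules that meet: partner A is `[F:2][C:8][Cl:3]`, which bears F2, Cl3 and C8, and partner B is `C[SiH:4](C)c1ccc(Cl)cc1`, which bears Si4 and H4. Partner A has the HOMO of partner A at -7.6 eV at B3LYP-D3(BJ)/def2-SVP and the LUMO of partner A at -3.0 eV at B3LYP-D3(BJ)/def2-SVP. Partner B has the HOMO of partner B at -6.7 eV at B3LYP-D3(BJ)/def2-SVP and the LUMO of partner B at -0.8 eV at B3LYP-D3(BJ)/def2-SVP.

Which occupied orbital stands closer to which empty one? The gap from the HOMO of partner A to the LUMO of partner B at B3LYP-D3(BJ)/def2-SVP, 6.8 eV, is larger than the gap from the HOMO of partner B to the LUMO of partner A at B3LYP-D3(BJ)/def2-SVP, 3.7 eV.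

What do the two molecules become? The step as drawn is `[F:2][C:8][Cl:3].C[SiH:4](C)c1ccc(Cl)cc1>>C[Si:4](C)(c1ccc(Cl)cc1)[C@@H:8]([F:2])[Cl:3]`. As drawn, from left to right, this step is an insertion of a singlet carbene into the Si-H bond of a hydrosilane.

Which bonds have to change? On the left, C8 is bonded to F2 and Cl3 and to nothing else, while Si4 carries two methyl groups, a para-chlorophenyl ring and H4. On the right, C8 is bonded to Si4 and to the former H4 as well. Two bonds form, C8-Si4 and C8-H4, and one breaks, Si4-H4. The methyl groups and the ring stay on Si4 throughout the drawing, and F2 and Cl3 stay on C8.

What do these three bonds look like at the saddle point? The optimised structure has a single imaginary frequency of 245i cm-1, and its reacting bonds stand at 2.31 Å for C8-Si4 and 1.72 Å for C8-H4 and 1.56 Å for Si4-H4 at the transition state. For comparison, Si4-H4 spans Si4-H4 measuring 1.50 Å at the reactant end of the path, and the two new bonds reach C8-Si4 measuring 1.93 Å at the product end of the path and C8-H4 measuring 1.10 Å.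

How far has each bond come? Here bond orders are Wiberg bond orders in the IAO basis and charges are IAO charges, at B3LYP-D3(BJ)/def2-SVP. At the saddle point, the bond order of C8-Si4 at the transition state, 0.33, and that of C8-H4, 0.33, are about the same, and the breaking bond has a bond order of 0.59 for Si4-H4 at the transition state. C8-Si4 stands at 39% of its change in bond order, C8-H4 stands at 34% of its change in bond order, and Si4-H4 stands at 35% of its change in bond order. What about the hydrogen, caught between its old partner and its new one? At the transition state, Si4-H4 and C8-H4 are about equally far along.

Where between the two ends does this structure lie? On average the three forming and breaking bonds stand at 36% of their change in bond order at the transition state, and this is an early transition state. The path runs in one stage, with a synchronicity of 0.95 at the transition state.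

Which partner gives electrons on the way up? Partner B has given up 0.20 e of charge at the transition state, and partner A has taken up 0.20 e of charge at the transition state. At the silicon, the calculation has 0.95 e on Si4 at the reactant end of the path and then 1.03 e on Si4 at the transition state. The carbene carbon carries 0.10 e on C8 at the reactant end of the path and then 0.03 e on C8 at the transition state.

How high is the climb to this saddle point? The setting, unless another is named: free energy (harmonic, 1 M), ωB97M-V/def2-TZVP//B3LYP-D3(BJ)/def2-SVP, the gas phase, with a barrier measured from the separated molecules. Partner A and partner B reach it over a 15.4 kcal/mol barrier at ωB97M-V/def2-TZVP//B3LYP-D3(BJ)/def2-SVP in the gas phase, in free energy (harmonic, 1 M), above the separated molecules.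

And where does the step end? It closes with a reaction energy of -57.0 kcal/mol at ωB97M-V/def2-TZVP//B3LYP-D3(BJ)/def2-SVP in the gas phase, in free energy (harmonic, 1 M), between the separate, relaxed molecules of the two sides.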